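`CN(C)C(=O)[C:1]1=[CH:3][C@@H:4](C)[O:5]1`

Look at the two drawings with me. You see a four-membered ring with one oxygen in it and one double bond. Its atoms are C1, C3, C4 and O5, and the double bond joins C1 to C3. C4 carries a methyl group and a hydrogen. C1 carries the group that varies: dimethylcarbamoyl in `C[C@@H:4]1[CH:3]=[C:1](C(=O)N(C)C)[O:5]1`, ethoxycarbonyl in `CCOC(=O)[C:1]1=[CH:3][C@@H:4](C)[O:5]1`. Both groups join C1 through a carbonyl carbon.

What has to happen? O5-C4 breaks and the ring opens. O5-C1 rises to a double bond, C3-C4 rises to a double bond, and C1-C3 drops to a single bond. You can trace all of that in `CN(C)C(=O)[C:1]1=[CH:3][C@@H:4](C)[O:5]1>>CN(C)C(=O)[C:1](/[CH:3]=[CH:4]/C)=[O:5]`.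

Where does the change sit? It sits directly on C1, a reacting atom, and C1 is bonded to O5, one end of the breaking bond.

What should that do to the barrier? The forecaster reasoned that nitrogen donation into its own carbonyl would leave the dimethylcarbamoyl group the weaker acceptor. It reasoned that the ethoxycarbonyl group would better accommodate the electron flow from the breaking bond toward C1. One would then expect a shade lower barrier for the ethoxycarbonyl member, and the forecaster judged that shade too slight to separate the two.

What follows is electronic energy at ωB97M-V/def2-TZVP on geometries from B3LYP-D3(BJ)/def2-SVP in the gas phase wherever nothing else is named, with each barrier counted from the reactant at its lowest located minimum. The blind forecast that the two barriers would come out about the same does not hold: the barrier in electronic energy above the reactant at its lowest located minimum at ωB97M-V/def2-TZVP//B3LYP-D3(BJ)/def2-SVP in the gas phase for the dimethylcarbamoyl member, 25.3 kcal/mol, is lower than that for the ethoxycarbonyl member, 26.5 kcal/mol. The blind forecast of 0.6 kcal/mol for the gap between the two barriers in electronic energy above the reactant at its lowest located minimum at ωB97M-V/def2-TZVP//B3LYP-D3(BJ)/def2-SVP in the gas phase came out 0.6 kcal/mol too small.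

What does the change in the group do, then, from one member to the other? The barrier in electronic energy above the reactant at its lowest located minimum at ωB97M-V/def2-TZVP//B3LYP-D3(BJ)/def2-SVP in the gas phase of the ethoxycarbonyl member lies 1.2 kcal/mol above that of the dimethylcarbamoyl member.

Now go to the transition states. For the bonds there, the bond orders are of Wiberg's kind, in the IAO basis, at B3LYP-D3(BJ)/def2-SVP. The bond to ask about is the one that breaks, O5-C4. How long has it grown in each member? O5-C4 at the transition state of the dimethylcarbamoyl member, 1.97 Å, and that bond at the transition state of the ethoxycarbonyl member, 1.98 Å, are about the same. And where on the path does each saddle point stand? The transition state is central in both members.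

Where does each step end? Each member ends at its open chain, `C/[CH:4]=[CH:3]/[C:1](=[O:5])C(=O)N(C)C` and `C/[CH:4]=[CH:3]/[C:1](=[O:5])C(=O)OCC`, with C1 now a carbonyl carbon beside the group that varies. The reaction energy in electronic energy between the separate, relaxed molecules of the two sides at ωB97M-V/def2-TZVP//B3LYP-D3(BJ)/def2-SVP in the gas phase for the dimethylcarbamoyl member, -24.3 kcal/mol, is lower than that for the ethoxycarbonyl member, -22.7 kcal/mol.

And at the geometry's own level? The barrier in electronic energy above the reactant at its lowest located minimum at B3LYP-D3(BJ)/def2-SVP in the gas phase for the ethoxycarbonyl member, 23.7 kcal/mol, is higher than that for the dimethylcarbamoyl member, 22.4 kcal/mol.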